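`c1ccc(C[C@@H:2]([O:1][CH:5]=[CH2:7])[CH:3]=[CH2:4])cc1`

Two bonds carry this step: C7-C4 forms and O1-C2 breaks. The reactant `c1ccc(C[C@@H:2]([O:1][CH:5]=[CH2:7])[CH:3]=[CH2:4])cc1` holds a vinyl ether and a vinyl group on the same carbon, C2, which also bears the benzyl group. O1 links C2 to C5, and C5 is doubly bonded to the methylene end C7. On the other side C2 is joined to C3, which is doubly bonded to the methylene end C4.

What happens to the bonds in between? In the product `c1ccc(C/[CH:2]=[CH:3]\[CH2:4][CH2:7][CH:5]=[O:1])cc1` the drawn structure gives the reply. C5-O1 rises to a double bond, and an aldehyde results. C2-C3 rises to a double bond as well. C7-C5 drops to a single bond, and C3-C4 drops to a single bond.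

What shape do the reacting atoms take at the saddle point? O1, C2, C3, C4, C7 and C5 form a ring of six atoms there, and the optimised structure has it as a chair. The geometry of this saddle point and of the minima on both sides was found at B3LYP-D3(BJ)/def2-SVP in the gas phase.

How high is the barrier, and how does the number depend on the level chosen for the energy? A convention is needed before any value: energies are given in electronic energy at B3LYP-D3(BJ)/def2-SVP in the gas phase, unless something else is named, and a barrier is counted from the reactant at its lowest located minimum.

The three levels differ in the dispersion term or in the basis set. In the calculation, with the saddle point and the minima on both sides kept as optimised at B3LYP-D3(BJ)/def2-SVP, the barrier in electronic energy above the reactant at its lowest located minimum in the gas phase comes to 27.3 kcal/mol at B3LYP-D3(BJ)/def2-SVP, 29.0 kcal/mol at B3LYP/def2-SVP and 25.9 kcal/mol at B3LYP-D3(BJ)/6-31G(d).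

What does the step give back once the aldehyde stands? For the geometry's own level the result is a reaction energy of -18.1 kcal/mol in electronic energy between the separate, relaxed molecules of the two sides at B3LYP-D3(BJ)/def2-SVP in the gas phase. The single point that leaves out the dispersion term yields a reaction energy of -15.6 kcal/mol in electronic energy between the separate, relaxed molecules of the two sides at B3LYP/def2-SVP//B3LYP-D3(BJ)/def2-SVP in the gas phase. The single point in the other basis set yields a reaction energy of -18.5 kcal/mol in electronic energy between the separate, relaxed molecules of the two sides at B3LYP-D3(BJ)/6-31G(d)//B3LYP-D3(BJ)/def2-SVP in the gas phase.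

How far does each of the other two barriers stand from that of the geometry's own level? Taking the levels in the same order, in electronic energy in the gas phase, the change from B3LYP-D3(BJ)/def2-SVP to B3LYP/def2-SVP//B3LYP-D3(BJ)/def2-SVP raises the barrier, counted from the reactant at its lowest located minimum, by 1.7 kcal/mol. For the remaining level, in electronic energy in the gas phase, the change from B3LYP-D3(BJ)/def2-SVP to B3LYP-D3(BJ)/6-31G(d)//B3LYP-D3(BJ)/def2-SVP lowers the barrier, counted from the reactant at its lowest located minimum, by 1.4 kcal/mol.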